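Start with what sits on the reacting atoms in `Clc1ccc([C:7]#[N+:2][S-:5])cc1.CO[C:3]#[C:9]C>>CO[c:3]1[c:7](-c2ccc(Cl)cc2)[n:2][s:5][c:9]1C`. What do you see on the left? One reactant, `[S-:5][N+:2]#[C:7]c1ccc(Cl)cc1`, is a nitrile sulfide: a chain of three atoms, C7, N2 and S5, with a triple bond drawn from C7 to N2, a formal positive charge on N2 and a formal negative charge on S5. C7 carries a para-chlorophenyl group. S5 carries no further group, and its one neighbour is N2. And the other reactant? `C[C:9]#[C:3]OC` is an alkyne with two different ends: C3 carries a methoxy group through its oxygen, and C9 carries a methyl group. So you can tell the two alkyne carbons apart, and you have to ask which end meets which.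

What does the drawing say? C7 bonds to C3, and S5 bonds to C9. You are pairing the carbon with the aryl group to the carbon with the methoxy group, and the sulfur to the carbon with the methyl group. Two bonds form, and none breaks. What do you get? The product, `CO[c:3]1[c:7](-c2ccc(Cl)cc2)[n:2][s:5][c:9]1C`, is an isothiazole, a five-membered ring of three carbons, one nitrogen and one sulfur. Walk round it with your finger: C3, C7, N2, S5, C9 and back to C3. The methoxy group on C3 now stands between the aryl group on C7 and the methyl group on C9. N2 gains no new neighbour, since it is joined to C7 and S5 on both sides of the arrow. The two formal charges are gone from the drawing on the right. The chlorine, the methoxy oxygen and the methyl carbon each stay outside the ring, and none of the changing bonds touches them. What does it cost to reach the saddle point between these structures?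

Energies are electronic, at B3LYP-D3(BJ)/def2-SVP; the barrier is counted from the complex of the two partners; each number in a solvent rests on single points at the gas-phase geometries and is set against the gas phase; 0.5 kcal/mol or less counts as about the same. For this step the calculation finds a barrier of 18.2 kcal/mol in the gas phase. For acetonitrile, the conductor-like model raises the barrier by 1.8 kcal/mol; SMD raises it by 2.0 kcal/mol. For toluene, the conductor-like model raises the barrier by 0.9 kcal/mol; SMD raises it by 1.1 kcal/mol. Of the two solvents in the conductor-like model, acetonitrile gives the higher barrier, by 0.9 kcal/mol. By charge is meant the IAO charge. The labelled atoms are the nitrile carbon C7, its nitrogen N2, the sulfur S5 and the alkyne carbons C3 and C9: C7-C3 and S5-C9 form, while C7-N2 and C3-C9, triple as drawn in the reactants, become bonds of the ring. Signs aside, the labelled atoms bear about as much charge at the transition state as at the reactant end of the path. In every 100 steps computed alike whose labelled atoms bear about as much charge, signs aside, at the transition state, acetonitrile in the conductor-like model lowers the barrier in 46, raises it in 18 and leaves it about the same in 36: this step belongs to the 18 with the higher barrier; in SMD acetonitrile raises this step's barrier.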